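Both paths start from one molecule, `c1coc(/[CH:7]=[CH:4]/[O:2][CH2:3][CH:6]=[CH2:8])c1`. I read the chain atom by atom. The furan ring hangs on C7. C7 is double-bonded to C4. C4 carries O2. O2 is tied to C3, C3 to C6, and C6 is double-bonded to C8. That is a chain of six atoms, with an alkene at each end and O2 and C3 between them. C7 and C8 are the two ends, and those are the atoms I need to join.

Both paths also share their bond changes. C7-C8 forms. O2-C3 breaks. C4-O2 rises to a double bond, and C3-C6 rises to a double bond. C7-C4 drops to a single bond, and C6-C8 drops to a single bond. That makes one new bond, one lost bond and four bonds that change order. Written out, the change is `c1coc(/[CH:7]=[CH:4]/[O:2][CH2:3][CH:6]=[CH2:8])c1>>c1coc([C@H:7]([CH2:8][CH:6]=[CH2:3])[CH:4]=[O:2])c1`.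

So where is the fork? It lies in the shape of the transition state. In both, the reacting atoms form a ring of six atoms. One path passes through a chair. The other passes through a boat. The chair path ends at `[CH2:3]=[CH:6][CH2:8][C@H:7]([CH:4]=[O:2])c1ccco1` and the boat path ends at `[CH2:3]=[CH:6][CH2:8][C@@H:7]([CH:4]=[O:2])c1ccco1`. I compare those two drawings. The same atoms are joined in the same way, and the two are mirror images. The hand drawn at C7 is arbitrary: the reactant is achiral, so each path gives both enantiomers.

I commit to three questions. How far have the breaking and forming bonds come at each transition state? How high is each barrier? What sets the two transition states apart?

To follow the bonds I need a yardstick, and here bond orders are Wiberg bond orders in the IAO basis, at B3LYP-D3(BJ)/def2-SVP. I begin with the chair. Two bonds carry the story, C7-C8 and O2-C3. Which one has come further? At the chair transition state, O2-C3 is further along than C7-C8. Now I ask the same of the boat, with the same two bonds in view. At the boat transition state, O2-C3 is further along than C7-C8. Each saddle point also has a place on the way from reactant to product. Where is it? The transition state is central in both paths.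

Now the heights, and I fix the terms for them. The level is ωB97M-V/def2-TZVP//B3LYP-D3(BJ)/def2-SVP in the gas phase and the energies are given in electronic energy, unless something else is named; a barrier is counted from the reactant at its lowest located minimum. I put the two paths side by side. From the boat path to the chair path the barrier in electronic energy above the reactant at its lowest located minimum at ωB97M-V/def2-TZVP//B3LYP-D3(BJ)/def2-SVP in the gas phase goes down by 4.8 kcal/mol, from 37.3 kcal/mol to 32.5 kcal/mol. Here is where I land: the chair path is favoured over the boat path, of the paths computed.

Now the products. How do their energies compare? The reaction energy in electronic energy between the separate, relaxed molecules of the two sides at ωB97M-V/def2-TZVP//B3LYP-D3(BJ)/def2-SVP in the gas phase on the boat path, -13.9 kcal/mol, and that on the chair path, -13.9 kcal/mol, are about the same.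

Next, the transition states themselves. I take the broad measures once. The two paths are about the same in the mean share of their change in bond order that the two forming and breaking bonds have made and the share of its change in bond order that C7-C8 has made, all at the transition state. Then I turn to what differs. The breaking bond is the next thing to look at. The share of its change in bond order that O2-C3 has made at the chair transition state, 59%, is smaller than that at the boat transition state, 65%. How synchronous is each transition state? The synchronicity at the boat transition state, 0.54, is smaller than that at the chair transition state, 0.63.

One check remains. The barrier in electronic energy above the reactant at its lowest located minimum at B3LYP-D3(BJ)/def2-SVP in the gas phase on the chair path, 26.9 kcal/mol, is lower than that on the boat path, 30.3 kcal/mol.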